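Which bonds have to be made and broken in `CC(C)[C:4]1=[CH:7][C@H:5]([B:2]2OCCO2)[CH:1]=[CH:6]1>>CC(C)[C:4]1=[CH:6][C@@H:1]([B:2]2OCCO2)[CH:5]=[CH:7]1`? B2-C5 has to break, and B2-C1 has to form. The step drawn here, read from left to right, is a [1,5]-sigmatropic shift of a boryl group around a cyclopentadiene ring. The two sides of this step are mirror images of one molecule, which a drawing without stereo marks does not show: the step is degenerate. What do you have in the reactant? You have a five-membered carbon ring, running C1, C6, C4, C7, C5, with C1-C6 and C4-C7 drawn double. C5 is the one ring atom with no double bond, and it bears a hydrogen and B2. What sits on the other ring atoms? C4 carries an isopropyl group, while C1, C6 and C7 each carry one hydrogen. And what is B2? It is a boron atom in its own five-membered ring, bonded to two oxygen atoms that a two-carbon chain links. Where does it land? It lands on C1, the ring neighbour of C5. What is new in the product? C1 now bears B2 beside its hydrogen, C1-C6 drops to a single bond, C4-C7 drops to a single bond, C5-C7 rises to a double bond and C6-C4 rises to a double bond. Electronic energies in the gas phase, barriers from the reactant at its lowest located minimum; both levels on geometries from B3LYP-D3(BJ)/def2-SVP. From M06-2X/def2-TZVP to ωB97M-V/def2-TZVP this step's barrier goes from 12.6 kcal/mol to 13.9 kcal/mol: by +1.3 kcal/mol. The median move among 92 steps of its class computed alike is +0.9 kcal/mol; eight of ten moves range from +0.1 kcal/mol to +1.4 kcal/mol: this step lies inside that span. Take what M06-2X/def2-TZVP gives for the barrier of a next step computed alike, add the class's median, and the result estimates the ωB97M-V/def2-TZVP barrier within an allowance of 0.8 kcal/mol: it held in eight of ten or more of these steps. Before anything is added, this step's two barriers stand 1.3 kcal/mol apart; adding the median gives 13.5 kcal/mol and leaves 0.4 kcal/mol: within the allowance. This step does not belong to the 92 steps counted.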